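Groups at the reacting atoms, as drawn: `CC[N+:7](=[CH2:2])[O-:8].C[C:1]([N+](=O)[O-])=[CH2:9]>>CC[N:7]1[CH2:2][CH2:9][C@:1](C)([N+](=O)[O-])[O:8]1`. As drawn, from left to right, this step is a 1,3-dipolar cycloaddition of a nitrone to an alkene.

The nitrone `[CH2:2]=[N+:7]([O-:8])CC` has an ethyl group on N7. N7 also carries a double bond to C2 and a single bond to O8; it holds the formal positive charge, and O8 holds the formal negative one. C2 is a bare methylene end with two hydrogens and no substituent, and O8 has N7 as its one neighbour. In the alkene `[CH2:9]=[C:1](C)[N+](=O)[O-]`, C1 and C9 share the double bond. C9 is again a methylene end with two hydrogens. C1 has no hydrogen at all: it bears a methyl group and a nitro group, attached through the nitro nitrogen. So one end of the alkene carries two hydrogens and the other carries two substituents.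

Two bonds form. C2-C9 forms between the two methylene ends, and O8-C1 forms between the oxygen and the substituted alkene carbon. In the same step, C2-N7 drops to a single bond and C9-C1 drops to a single bond. What is new in `CC[N:7]1[CH2:2][CH2:9][C@:1](C)([N+](=O)[O-])[O:8]1` is a five-membered ring of N7, C2, C9, C1 and O8, with no formal charge on N7 or O8. C1 now bears the methyl group, the nitro group, O8 and C9, and it is a stereocentre, drawn with one configuration. At the saddle point, the five reacting atoms C1, C2, C9, N7 and O8 make up a ring, and the shape is endo.

Gas phase, electronic energies, barriers from the complex of the two partners; the geometries come from B3LYP-D3(BJ)/def2-SVP. A complex of the two molecules lies 11.0 kcal/mol below them at B3LYP-D3(BJ)/def2-SVP, and the saddle point 1.9 kcal/mol below them: counted from the separated molecules the barrier would be negative, so the barriers here count from the complex. The depth of the complex is no sharp number here: in a double-zeta basis close partners borrow each other's basis functions, and that lowers both the complex and the transition state by a few kcal/mol against the separated molecules. This step's barrier reads 9.1 kcal/mol at B3LYP-D3(BJ)/def2-SVP and 14.2 kcal/mol at ωB97M-V/def2-TZVP, a move by +5.1 kcal/mol. For that change the class's median is +2.8 kcal/mol over 386 steps computed alike; eight of ten lie between +1.4 kcal/mol and +4.1 kcal/mol; this step lies over the upper end of that span. What to allow for on a next step of this class computed alike: 1.4 kcal/mol around the barrier at B3LYP-D3(BJ)/def2-SVP with the class's median added, as in eight of ten or more of these steps. For this step the sum is 11.9 kcal/mol and the barrier at ωB97M-V/def2-TZVP 14.2 kcal/mol: 2.3 kcal/mol apart, outside the allowance; with nothing added the two barriers lie 5.1 kcal/mol apart; this step is itself among the 386 steps counted.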